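`COC(=O)[C:2](C#N)=[N+:3]=[N-:8].OC[C:6]#[CH:9]`

Student: When the diazo compound meets the alkyne, where along the path does the barrier sit, and what are the two new bonds doing there?

Tutor: Let us begin with the ring in which everything happens. The reacting atoms C2, N3, N8, C9 and C6 form a ring of five atoms at the transition state. Three of them come from the diazo compound `COC(=O)[C:2](C#N)=[N+:3]=[N-:8]`. There C2 carries a methyl ester group and a cyano group and is joined to N3, which bears the formal positive charge; N3 is joined to the terminal N8, which bears the formal negative charge. The other two atoms come from the alkyne `OC[C:6]#[CH:9]`. C6 carries the hydroxymethyl group, and C9 is the end of the triple bond that carries a hydrogen.

Now read the product, `COC(=O)[C@:2]1(C#N)[N:3]=[N:8][CH:9]=[C:6]1CO`. C2-C6 forms and N8-C9 forms, and with these two new bonds the ring is closed. C2-N3 drops to a single bond. C6-C9, drawn triple in the alkyne, is drawn double in the product. C2 keeps its ester group and its cyano group and now has four different neighbours, so it is a stereocentre.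

That leaves three questions. How high is the climb? Where on the path does the transition state lie? And how do the two new bonds stand against each other at that place?

Two conventions are needed to follow the path. For the energies, the level is B3LYP-D3(BJ)/def2-SVP in the gas phase and the energies are given in electronic energy, unless something else is named; a barrier is counted from the complex of the two partners. For the bonds, by bond order is meant the Wiberg bond order in the IAO basis, by charge the IAO charge.

Start at the reactant end and look at the two gaps that have to close, the one from C2 to C6 and the one from N8 to C9. In the calculation, 2% into the stretch of the path in which the bonds change, the electronic energy at B3LYP-D3(BJ)/def2-SVP in the gas phase stands at 12.4 kcal/mol above the complex of the two partners; C2-C6 is 2.63 Å long (bond order 0.05), N8-C9 is 2.46 Å long (0.07).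

Next, look for the top of the profile. On the same scale of the path, the transition state lies at 36% of the stretch of the path in which the bonds change. Going by the bonds themselves, judged by how far the bond changes have come, the transition state is early. The height of that top comes out as a barrier of 22.8 kcal/mol in electronic energy above the complex of the two partners at B3LYP-D3(BJ)/def2-SVP in the gas phase. A single-point energy on the same geometries yields a barrier of 26.8 kcal/mol in electronic energy above the complex of the two partners at ωB97M-V/def2-TZVP//B3LYP-D3(BJ)/def2-SVP in the gas phase.

Your question about the two new bonds belongs at this same place. The computed bond orders say that N8-C9 and C2-C6 are about equally far along at the transition state. Beyond the top you can ask where each bond reaches its midpoint: C2-C6 is half changed at 51% of the stretch of the path in which the bonds change, and N8-C9 is half changed at 50% of that stretch. As for the course as a whole, along the path the bonds change in one stage.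

Finally, go to the product end and look at the same two distances once more, now as bonds of the closed ring, along with the energy. There, 96% into the stretch of the path in which the bonds change, the electronic energy at B3LYP-D3(BJ)/def2-SVP in the gas phase stands at 24.7 kcal/mol below the complex of the two partners; C2-C6 is 1.62 Å long (bond order 0.91), N8-C9 is 1.53 Å long (1.01).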